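`C1CC1[N+:6](=[CH2:8])[O-:1].C1COC([C:9]#[N:4])O1`

What does the step between these two molecules build, and which bonds are new on its product side? A cyclopropyl ring sits on N6 of the nitrone `C1CC1[N+:6](=[CH2:8])[O-:1]`, and a methylene end with two hydrogens, C8, is double-bonded to N6. N6 carries the formal positive charge, and O1, also bonded to N6, carries the formal negative charge. In the nitrile `C1COC([C:9]#[N:4])O1`, C9 bears the carbon that stands between the two oxygens of a five-membered ring, and N4 is the terminal atom of the triple bond to C9. The product side holds one molecule, `C1COC([C:9]2=[N:4][CH2:8][N:6](C3CC3)[O:1]2)O1`. The step drawn here, read from left to right, is a 1,3-dipolar cycloaddition of a nitrone to a nitrile. Two bonds are new on the product side: C8-N4 forms between the methylene carbon and the nitrile nitrogen, and O1-C9 forms between the nitrone oxygen and the nitrile carbon. These two bonds close a five-membered ring of O1, C9, N4, C8 and N6. Of the drawn multiple bonds, one bond each is gone: C8-N6 drops to a single bond, and N4-C9, triple on the reactant side, is double on the product side. N6 and O1 carry no formal charge in the product. Each reaction energy is taken between the separate, relaxed molecules of the two sides; the geometries come from B3LYP-D3(BJ)/def2-SVP and stay the same at both levels; electronic energies in the gas phase are used throughout. This step's reaction energy is -24.5 kcal/mol at B3LYP/def2-SVP and -29.7 kcal/mol at B3LYP-D3(BJ)/def2-SVP: a shift of -5.2 kcal/mol. Among the 67 steps counted for this class, the shift has a median of -5.8 kcal/mol, eight of ten from -6.9 kcal/mol to -4.8 kcal/mol; this step, one of those counted, lies inside that span. Given a further step of the class, the estimate of the reaction energy at B3LYP-D3(BJ)/def2-SVP is the value at B3LYP/def2-SVP less 5.8 kcal/mol, usually to within 1.1 kcal/mol (how far that span reaches from its median); what the margin covers is the shift's spread among the counted steps, not the error of either level. Applied to this step, the rule turns -24.5 kcal/mol into -30.3 kcal/mol (less 5.8 kcal/mol); the calculation at B3LYP-D3(BJ)/def2-SVP has -29.7 kcal/mol; the difference, 0.6 kcal/mol, is inside the margin.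

How often such an estimate holds was counted on some computed cases of the class; for further cases it may hold less often.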